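How far does one carbon-oxygen bond have to stretch before this four-membered ring gives way? Let us put the step on the board: `CC[C@H:2]1[CH:8]=[CH:4][O:7]1>>CC/[CH:2]=[CH:8]/[CH:4]=[O:7]`. The step drawn here, read from left to right, is a four-electron ring opening of a 2H-oxete.

We start with the left side. The ring holds four atoms: O7, C2, C8 and C4. C2 is the saturated ring carbon, and it carries the ethyl group and one hydrogen. C8 and C4 share the ring double bond, and O7 bridges C4 and C2. On the right side the ring is gone, and we have an open chain with a carbon-carbon double bond and an aldehyde group.

Now we compare the two sides, bond by bond. O7-C2 breaks. O7-C4 rises to a double bond, and so does C8-C2. C4-C8 drops to a single bond. The ethyl group stands on C2, at one end of the bond that breaks.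

We leave several things open for the moment. How long is O7-C2 at the saddle point? How far has it gone in bond order, and where do the other three bonds stand at that moment? Does charge gather on O7 as it parts from C2? How high is the climb, and where does the step end?

We begin with the distance. The calculation has an O7-C2 distance of 1.48 Å at the reactant end of the path, set against an O7-C2 distance of 1.99 Å at the transition state.

For the electronic side we need one definition: by bond order is meant the Wiberg bond order in the IAO basis, by charge the IAO charge, at B3LYP-D3(BJ)/def2-SVP. The saddle point has O7-C2 with a bond order of 0.51 at the transition state, and O7-C2 has made 47% of its change in bond order. Around the ring we read O7-C4 with a bond order of 1.38, C8-C2 with a bond order of 1.24 and C4-C8 with a bond order of 1.52.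

Where between reactant and product does that put the saddle point? This is a central transition state.

What about the two atoms that are parting? The calculation places a charge of -0.38 e on O7 at the reactant end of the path beside a charge of -0.44 e on O7 at the transition state. The other atom of the breaking bond shows a charge of 0.12 e on C2 at the reactant end of the path and a charge of 0.11 e on C2 at the transition state.

Does anything interrupt the way from one end to the other? The path has a single stage.

Now we can turn to the energy. What follows is electronic energy at ωB97X-D/def2-SVP on geometries from B3LYP-D3(BJ)/def2-SVP in the gas phase wherever nothing else is named, with each barrier counted from the minimum at the reactant end of the path. For the opening of the ring, the calculation finds a 27.7 kcal/mol barrier in electronic energy above the minimum at the reactant end of the path at ωB97X-D/def2-SVP//B3LYP-D3(BJ)/def2-SVP in the gas phase. The open chain closes the step with a reaction energy in electronic energy between the minima at the two ends of the path at ωB97X-D/def2-SVP//B3LYP-D3(BJ)/def2-SVP in the gas phase that comes to -24.0 kcal/mol.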